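Bonds to make and break in `CC(C)(C)[C:3](=[O:9])[CH2:8][OH:1]>>CC(C)(C)[CH:3]([OH:9])[CH:8]=[O:1]`: make C3-H8 and O9-H1, break C8-H8 and O1-H1. A carbon-hydrogen bond forms, a hydrogen-oxygen bond forms, a carbon-hydrogen bond breaks, a hydrogen-oxygen bond breaks, a carbon-oxygen single bond becomes a double bond and a carbon-oxygen double bond becomes a single bond: this step and the other members of its class, steps that start from one molecule, taken from two public data sets and computed anew, share this pattern of bonds. The class takes in which changing bonds share an atom and leaves out all else in a structure; in size the members go up to 10 non-hydrogen atoms. The reactant is a ketone with a hydroxyl group on the neighbouring carbon. C3 is the carbonyl carbon: it has its double bond to O9, a tert-butyl group on one side and C8 on the other. C8 is a methylene carbon carrying O1, and H8 is one of its two hydrogens. O1 is the hydroxyl oxygen, with H1 on it. The two molecules are isomers, and neither carries a formal charge as drawn. H8 goes across from C8 to C3, and H1 goes across from O1 to O9. C8-O1 rises to a double bond, and C3-O9 drops to a single bond. At the saddle point the reacting atoms form a ring of six atoms: C3, H8, C8, O1, H1 and O9. The product is an aldehyde with a hydroxyl group on the neighbouring carbon: C8 now bears one hydrogen and the double bond to O1, and C3 now bears the former H8, the tert-butyl group and a hydroxyl group made of O9 and the former H1. Electronic energies in the gas phase, barriers from the minimum at the reactant end of the path; both levels on geometries from B3LYP-D3(BJ)/def2-SVP. At M06-2X/def2-TZVP this step's barrier is 44.7 kcal/mol, at ωB97M-V/def2-TZVP 43.8 kcal/mol: a move by -0.9 kcal/mol. For that change the class's median is -0.9 kcal/mol over 80 steps computed alike; eight of ten lie between -1.5 kcal/mol and -0.3 kcal/mol; this step lies inside that span. With the median of the class added, the barrier at M06-2X/def2-TZVP met the one at ωB97M-V/def2-TZVP within 0.6 kcal/mol in eight of ten or more of the counted steps; the same sum and allowance serve for a next step computed alike. Taken as it is, this step's barrier at M06-2X/def2-TZVP misses the one at ωB97M-V/def2-TZVP by 0.9 kcal/mol; adding the median gives 43.8 kcal/mol and leaves 0.0 kcal/mol: within the allowance. This step is one of the 80 steps counted.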